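The reaction drawn as `CCC[C:5]#[N+:7][CH2-:9].C1CC[C:2](=[O:8])C1>>CCC[C:5]1=[N:7][CH2:9][O:8][C:2]12CCCC2` pairs a three-atom chain, C5, N7 and C9, with the carbonyl group of a cyclopentanone ring. C5 bears a propyl chain and is tied to N7 by a triple bond. N7 carries the formal positive charge, and its neighbour C9, a methylene end, carries the formal negative charge. C2 is the carbonyl carbon: it stands in a five-membered ring between two ring methylene groups and is doubly bonded to O8. Two new bonds are drawn, C5-C2 and C9-O8. C2-O8 drops to a single bond, and C5-N7 drops to a double bond. The product holds a second five-membered ring, with C5, N7, C9, O8 and C2 as its members, and C2 is the spiro atom that both rings share. The step drawn here, read from left to right, is a 1,3-dipolar cycloaddition of a nitrile ylide to a carbonyl group.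

How high does the saddle point of this step stand, and does the answer stay one number when the kind of energy or the start of the count changes? What follows is electronic energy at ωB97M-V/def2-TZVP on geometries from B3LYP-D3(BJ)/def2-SVP in the gas phase, with each barrier counted from the separated molecules, wherever nothing else is named. The calculation places the step at a barrier that comes to 5.2 kcal/mol in electronic energy above the separated molecules at ωB97M-V/def2-TZVP//B3LYP-D3(BJ)/def2-SVP in the gas phase. Bare electronic energy is only the beginning of the series of energies. Next in line stands a barrier that comes to 6.9 kcal/mol in electronic energy with zero-point energy above the separated molecules at ωB97M-V/def2-TZVP//B3LYP-D3(BJ)/def2-SVP in the gas phase. Then comes a barrier that comes to 6.3 kcal/mol in enthalpy above the separated molecules at ωB97M-V/def2-TZVP//B3LYP-D3(BJ)/def2-SVP in the gas phase. The free-energy scale brings a barrier that comes to 19.2 kcal/mol in free energy (harmonic, 1 atm) above the separated molecules at ωB97M-V/def2-TZVP//B3LYP-D3(BJ)/def2-SVP in the gas phase. A separate treatment of the low modes brings a barrier that comes to 20.0 kcal/mol in free energy (low modes after Grimme, 1 atm) above the separated molecules at ωB97M-V/def2-TZVP//B3LYP-D3(BJ)/def2-SVP in the gas phase. The standard state of a free energy names the fixed concentration to which each dissolved species is referred, in place of a fixed gas pressure. The change of reference state leads to a barrier that comes to 17.3 kcal/mol in free energy (harmonic, 1 M) above the separated molecules at ωB97M-V/def2-TZVP//B3LYP-D3(BJ)/def2-SVP in the gas phase, and with the low modes treated separately to a barrier that comes to 18.1 kcal/mol in free energy (low modes after Grimme, 1 M) above the separated molecules at ωB97M-V/def2-TZVP//B3LYP-D3(BJ)/def2-SVP in the gas phase. Put as a shift, the barrier, counted from the separated molecules, rises by 12.1 kcal/mol when free energy (harmonic, 1 M) takes the place of electronic energy at B3LYP-D3(BJ)/def2-SVP in the gas phase.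

Every barrier so far starts from the separated molecules. Where else can the count begin? The two partners also form a complex, the minimum at the reactant end of the path. That start leads to a barrier that comes to 12.3 kcal/mol in electronic energy above the complex of the two partners at ωB97M-V/def2-TZVP//B3LYP-D3(BJ)/def2-SVP in the gas phase. On the free-energy scale the same start leads to a barrier that comes to 14.0 kcal/mol in free energy (harmonic, 1 M) above the complex of the two partners at ωB97M-V/def2-TZVP//B3LYP-D3(BJ)/def2-SVP in the gas phase. Counted from the complex of the two partners the barrier in electronic energy at B3LYP-D3(BJ)/def2-SVP in the gas phase is 9.6 kcal/mol higher than counted from the separated molecules. One caution: in a basis of this size each partner borrows the other's basis functions once the two are close, which lowers the complex and the transition state by a few kcal/mol against the separated molecules (basis-set superposition).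

The step has a reaction energy that comes to -42.8 kcal/mol in electronic energy between the minima at the two ends of the path at B3LYP-D3(BJ)/def2-SVP in the gas phase. The path ends with a reaction energy that comes to -51.3 kcal/mol in electronic energy between the minima at the two ends of the path at ωB97M-V/def2-TZVP//B3LYP-D3(BJ)/def2-SVP in the gas phase.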